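`CN(C)C(=O)c1cc[c:5]([C:8](=O)[N:1]=[N+:6]=[N-:7])cc1`

C5-N1 has to be made, and C5-C8 and N1-N6 have to be broken: you can read all three off `CN(C)C(=O)c1cc[c:5]([C:8](=O)[N:1]=[N+:6]=[N-:7])cc1>>CN(C)C(=O)c1cc[c:5]([N:1]=[C:8]=O)cc1.[N:6]#[N:7]`. The step drawn here, read from left to right, is a Curtius rearrangement.

What are you looking at on the left? One molecule, `CN(C)C(=O)c1cc[c:5]([C:8](=O)[N:1]=[N+:6]=[N-:7])cc1`: a benzene ring of six carbons with two groups on opposite ring positions. One is a dimethylamide group, and none of its atoms carries a label. The other is an acyl azide, and it stands on the ring carbon C5.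

What does C5 bear? It bears C8, a carbonyl carbon with its oxygen attached by a double bond. C8 bears N1 through a single bond, and N1 is one end of a chain of three nitrogens: N1, N6, N7. Both links of that chain are drawn as double bonds. N6 carries a formal positive charge and N7 a formal negative charge.

And on the right? Two molecules, `CN(C)C(=O)c1cc[c:5]([N:1]=[C:8]=O)cc1` and `[N:6]#[N:7]`. So what is new in them? C5 has traded its partner C8 for N1: the C5-N1 bond forms and C5-C8 breaks. N1 now bears C5 and C8, and C8-N1 rises to a double bond. C8 keeps its oxygen and now stands between N1 and that oxygen, in an isocyanate group on the ring. N1-N6 breaks, and N6 and N7 are now a molecule of their own, dinitrogen, in which N6-N7 is a triple bond.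

On geometries from B3LYP-D3(BJ)/def2-SVP throughout: electronic energies in the gas phase, with barriers from the reactant at its lowest located minimum. Between B3LYP/def2-SVP and B3LYP-D3(BJ)/def2-SVP this step's barrier moves by +0.4 kcal/mol: from 40.5 kcal/mol to 40.9 kcal/mol. That move has a median of +0.3 kcal/mol in its class (203 steps computed alike) and runs from -0.2 kcal/mol to +0.6 kcal/mol in eight of ten: this step lies inside that span. A small median move, +0.3 kcal/mol: on a next step of this class computed alike allow for 0.5 kcal/mol around the barrier at B3LYP/def2-SVP with the median added: so near the sum came to the barrier at B3LYP-D3(BJ)/def2-SVP in eight of ten or more of these steps. For this step too the sum came within the allowance: 40.8 kcal/mol, 0.1 kcal/mol from its barrier at B3LYP-D3(BJ)/def2-SVP. With the geometries unchanged, a better level, ωB97M-V/def2-TZVP, gives this step a barrier of 31.8 kcal/mol.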